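In `CO[C:5]1=[C:2]([Si](C)(C)C)[CH2:8][O:7][C:4](=O)[CH2:1]1>>CO[C:5]([C:2]([Si](C)(C)C)=[CH2:8])=[CH2:1].O=[C:4]=[O:7]` two bonds have to break, C1-C4 and C8-O7, and no pair of atoms that is unbonded in the reactant becomes bonded. The other changes fall on bonds already present: C1-C5 rises to a double bond, C2-C8 rises to a double bond, O7-C4 rises to a double bond, and C5-C2 drops to a single bond.

Read the reactant `CO[C:5]1=[C:2]([Si](C)(C)C)[CH2:8][O:7][C:4](=O)[CH2:1]1` around its ring. It is a ring of six atoms, C1, C4, O7, C8, C2 and C5 in that order, closed by the bond from C5 to C1. C4 is the carbonyl carbon of a cyclic ester, and O7 is the ester oxygen inside the ring. C8 is a methylene group joined to O7 and C2, and C1 is a methylene group between C4 and C5. The one carbon-carbon double bond of the ring is C5-C2; C5 carries the methoxy group and C2 the trimethylsilyl group.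

With C1-C4 and C8-O7 broken, C4, O7 and the carbonyl oxygen leave as carbon dioxide, `O=[C:4]=[O:7]`. Both oxygens are then doubly bonded to C4. The four remaining ring atoms, C1, C5, C2 and C8, stay joined as a chain, and they make up the diene `[CH2:1]=[C:5](OC)[C:2](=[CH2:8])[Si](C)(C)C`. C1 and C8 become its two methylene ends and keep their two hydrogens each, while C5 and C2 are its two inner carbons. No bond to the methoxy group or to the trimethylsilyl group appears among the bonds that change. In the diene the double bonds stand at C1-C5 and C2-C8, joined by the single bond C5-C2. One molecule goes in and two come out.

Energies are electronic, at B3LYP-D3(BJ)/def2-SVP; the barrier is counted from the minimum at the reactant end of the path; each number in a solvent rests on single points at the gas-phase geometries and is set against the gas phase; 0.5 kcal/mol or less counts as about the same. The calculation gives this step a barrier of 28.9 kcal/mol in the gas phase. In the conductor-like model acetonitrile lowers the barrier by 4.3 kcal/mol and toluene lowers it by 2.3 kcal/mol. In SMD acetonitrile lowers the barrier by 3.0 kcal/mol and toluene lowers it by 1.2 kcal/mol. For acetonitrile SMD leaves the barrier 1.3 kcal/mol above the conductor-like model's, the larger of the two gaps between the models. The charges are IAO charges. The labelled atoms are the ring atoms of the reactant as drawn, C1, C2, C4, C5, O7 and C8, and at them C1-C4 and C8-O7 break, C1-C5, C2-C8 and O7-C4 rise to double bonds, and C5-C2 drops to a single bond. The labelled atoms bear 0.28 e more charge, whatever its sign, at the transition state than at the reactant end of the path. Take 100 steps computed alike whose labelled atoms bear over 0.10 e more charge, signs aside, at the transition state: acetonitrile in the conductor-like model lowers the barrier in 62 of them, leaves it about the same in 21 and raises it in 17; this step is among the 62 with the lower barrier; in SMD acetonitrile lowers this step's barrier.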